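Notes to self, reading the drawing of `CC(C)(C)[C@:8]1([N+:5](=[O:2])[O-:7])CCC[CH2:9]1>>CC(C)(C)[C:8]1=[CH:9]CCC1.[N:5](=[O:2])[OH:7]`: a tert-butyl group and the nitro group sit on the same ring carbon, C8, and right next to it stands the ring methylene carbon C9, which carries H9.

The step drawn here, read from left to right, is a five-centre loss of nitrous acid from a nitroalkane.

The left side is one molecule, `CC(C)(C)[C:8]1([N+:5](=[O:2])[O-:7])CCC[CH2:9]1`, a cyclopentane ring with both groups on a single ring carbon. C8 bears no hydrogen, so the hydrogen that moves comes from the neighbouring carbon, C9, which has two hydrogens on the left and one on the right. In the nitro group, N5 holds a formal positive charge and O7 a formal negative one, and O2 is the doubly bonded oxygen.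

The right side is two neutral molecules. The first, `CC(C)(C)[C:8]1=[CH:9]CCC1`, is a cyclopentene with the tert-butyl group on one carbon of its double bond. The second, `[O:2]=[N:5][OH:7]`, is nitrous acid, which takes N5 away from the ring with both its oxygens. O7 is the oxygen that ends up carrying the former H9, and O2 takes on no new atom.

On the product side H9-O7 is the new bond. Two bonds are gone, H9-C9 and C8-N5. C9-C8, drawn single on the left, rises to a double bond.

Throughout this class one molecule becomes two; the geometries, the harmonic frequencies and the energies all come from one level, B3LYP-D3(BJ)/def2-SVP in the gas phase; each reaction energy is the difference between the separate, relaxed molecules of the two sides: what the product side has, less what the reactant side has.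

In electronic energy the reaction energy is 23.9 kcal/mol, with zero-point energy 19.6 kcal/mol: this step's correction comes to -4.3 kcal/mol.

Zero-point energy is what vibrations hold even at absolute zero; where one molecule splits, some of its vibrations turn into translation and rotation of the two parts, which takes from the product side's zero-point energy.

Whatever the class, over 8,144 computed steps in which one molecule becomes two, the largest with 24 non-hydrogen atoms, around a median of -3.8 kcal/mol, four in five of the corrections lie from -5.0 kcal/mol to -2.4 kcal/mol; for any such step of a class not counted here: take 3.8 kcal/mol off its electronic reaction energy; margin 1.4 kcal/mol.

Counting this class alone, 66 steps give a median correction of -4.3 kcal/mol, four in five between -4.7 kcal/mol and -3.8 kcal/mol; this step lies inside that range.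

The finer rule puts the reaction energy with zero-point energy of a further step of the class at its electronic reaction energy less 4.3 kcal/mol, margin 0.5 kcal/mol (how far that range reaches from its median); the two margins come from how far the corrections scatter; the error of the level itself is in neither.

The coarser rule, worked on this step, gives 20.1 kcal/mol where the calculation has 19.6 kcal/mol: 0.5 kcal/mol apart, inside the coarser rule's margin of 1.4 kcal/mol.

With the class's median, 23.9 kcal/mol less 4.3 kcal/mol, the estimate for this step, 19.6 kcal/mol, meets the computed value to the tenth; the nearer estimate is the class's.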